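A: Start from `N[c:9]1[cH:2][nH][o:4][c:7]1=[O:1]`. It is a five-membered ring. C9 carries an amino group and sits between C2, which bears one hydrogen, and C7, which bears the exocyclic oxygen O1. O4 is the ring oxygen, joined to C7 on one side and to the ring nitrogen on the other. That nitrogen keeps its hydrogen and is bonded to C2.

B: And the product?

A: `N[C:9]([CH:2]1N[O:4]1)=[C:7]=[O:1]`. C7-O4 breaks and C2-O4 forms. C2, the nitrogen and O4 then make a three-membered ring, while C7 is left bonded only to C9 and O1, the middle carbon of a ketene. No hydrogen moves. The reacting atoms C2, C9, C7 and O4 form a ring of four atoms at the transition state.

B: What would one expect from the drawings alone?

A: The forecaster reasoned that a conjugated ring is traded for a small ring and a ketene, so the step should be strongly endothermic. It thought the amino group could help only slightly. The barrier was therefore expected to be high.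

B: And the position of the transition state?

A: The forecaster argued that so endothermic a step should have a late, product-like transition state. It reasoned that the ring must open and O4 must swing across, so the loss of C7-O4 should run ahead of the gain of C2-O4. With a single transition state and no plateau pictured, it expected one stage with overlapping bond changes.

B: Then set the conventions and walk the path.

A: On energies, what follows is electronic energy at B3LYP-D3(BJ)/def2-SVP in the gas phase wherever nothing else is named, with each barrier counted from the minimum at the reactant end of the path. On bonding, by bond order is meant the Wiberg bond order in the IAO basis.

B: Where does O4 stand between its two carbons on the way up?

A: Look at both of its distances: 27% into the stretch of the path in which the bonds change, the electronic energy at B3LYP-D3(BJ)/def2-SVP in the gas phase stands at 34.0 kcal/mol above the minimum at the reactant end of the path; C2-O4 is 2.18 Å long (bond order 0.07), C7-O4 is 1.77 Å long (0.65).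

B: How high is the top?

A: The calculation gives an 85.8 kcal/mol barrier in electronic energy above the minimum at the reactant end of the path at B3LYP-D3(BJ)/def2-SVP in the gas phase. On the same geometries it gives an 84.2 kcal/mol barrier in electronic energy above the minimum at the reactant end of the path at ωB97M-V/def2-TZVP//B3LYP-D3(BJ)/def2-SVP in the gas phase.

B: Against the estimate?

A: On the height, the blind forecast of 56.0 kcal/mol for the barrier in electronic energy above the minimum at the reactant end of the path at B3LYP-D3(BJ)/def2-SVP in the gas phase came out 29.8 kcal/mol too low.

B: Where along the bond changes does that top lie?

A: The calculation finds that the transition state comes at 67% of the stretch of the path in which the bonds change. On its character, the blind forecast that the transition state would be late does not hold: judged by how far the bond changes have come, the transition state is central.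

B: Which of the two bonds to O4 moves when?

A: The calculation finds that C7-O4 reaches half of its change at 46% of the stretch of the path in which the bonds change, and C2-O4 reaches half of its change at 69% of that stretch. On the sequence, the blind forecast that C7-O4 would change before C2-O4 along the path holds: along the path C2-O4 lags behind C7-O4.

B: Is there any pause between them?

A: On the shape of the path, the forecast that the path would run in one stage holds: the path runs in one stage.

B: Finally, what does the small ring look like once it is closed, and where does the energy stand there?

A: At the product end of the stretch the calculation gives this geometry around O4: 100% into the stretch of the path in which the bonds change, the electronic energy at B3LYP-D3(BJ)/def2-SVP in the gas phase stands at 62.8 kcal/mol above the minimum at the reactant end of the path; C2-O4 is 1.42 Å long (bond order 0.91), C7-O4 is 2.29 Å long (0.07).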